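`[CH2:8]=[N+:4]=[N-:5].CC(=O)c1ccc([C:2]#[C:6]C)cc1`

Five atoms form the ring at the saddle point of this step, C8, N4, N5, C6 and C2, and they come from two molecules: `[CH2:8]=[N+:4]=[N-:5].CC(=O)c1ccc([C:2]#[C:6]C)cc1>>CC(=O)c1ccc([C:2]2=[C:6](C)[N:5]=[N:4][CH2:8]2)cc1`. On the left stands a chain of three atoms, with C8 as its methylene carbon, N4 in the middle bearing the positive formal charge and N5 at the end bearing the negative one. Its partner carries a triple bond between C2 and C6. C2 stands on a benzene ring that holds an acetyl group in the para position, and C6 bears a methyl group. As drawn, from left to right, this step is a 1,3-dipolar cycloaddition of a diazo compound to an alkyne.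

The drawn product states what must change. Two bonds form, C8-C2 and N5-C6, and these close the new ring of the product. C8-N4 drops to a single bond. C2-C6 is drawn double in the product, and the formal charges on N4 and N5 are gone.

The saddle point and the minima on both sides were optimised at B3LYP-D3(BJ)/def2-SVP, the geometry's own level; PBE0-D3(BJ)/def2-SVP and ωB97X-D/def2-SVP enter as single points on those structures. What remains open is numerical. How far does the barrier of this saddle point differ from one of these levels to another, and in which direction? What becomes of the reaction energy?

What follows is electronic energy at B3LYP-D3(BJ)/def2-SVP in the gas phase, with each barrier counted from the complex of the two partners, wherever nothing else is named. Taking the single points in turn, from B3LYP-D3(BJ)/def2-SVP to PBE0-D3(BJ)/def2-SVP//B3LYP-D3(BJ)/def2-SVP the barrier, counted from the complex of the two partners, falls by 1.2 kcal/mol; both barriers are in electronic energy in the gas phase. For the second single-point level, from B3LYP-D3(BJ)/def2-SVP to ωB97X-D/def2-SVP//B3LYP-D3(BJ)/def2-SVP the barrier, counted from the complex of the two partners, rises by 2.2 kcal/mol; both barriers are in electronic energy in the gas phase.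

For the heights themselves, one set of structures, the saddle point and the minima on both sides as optimised at B3LYP-D3(BJ)/def2-SVP, gives a barrier in electronic energy above the complex of the two partners in the gas phase of 20.7 kcal/mol at B3LYP-D3(BJ)/def2-SVP, 19.5 kcal/mol at PBE0-D3(BJ)/def2-SVP and 22.9 kcal/mol at ωB97X-D/def2-SVP. Which of these stands nearest the true barrier lies outside what the calculation can show.

The path ends in the product minimum, which carries the ring closed by C8-C2 and N5-C6. Between the two ends, the calculation arrives at a -47.9 kcal/mol reaction energy at B3LYP-D3(BJ)/def2-SVP in the gas phase, in electronic energy, between the minima at the two ends of the path. The first single-point level gives a -56.7 kcal/mol reaction energy at PBE0-D3(BJ)/def2-SVP//B3LYP-D3(BJ)/def2-SVP in the gas phase, in electronic energy, between the minima at the two ends of the path. Next comes a -54.2 kcal/mol reaction energy at ωB97X-D/def2-SVP//B3LYP-D3(BJ)/def2-SVP in the gas phase, in electronic energy, between the minima at the two ends of the path.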